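Note to self, start from the drawing: `C([N:3](CCC[CH2:1][Br:9])[C@@H](c1cc(F)c(cc1)N1C([C@@H](NS(=O)(=O)c2cc3ccc(Cl)cc3cc2)CC1)=O)C)C>>C1[CH2:1][N+:3](CC1)([C@@H](c1ccc(N2CC[C@H](NS(=O)(c3cc4ccc(cc4cc3)Cl)=O)C2=O)c(F)c1)C)CC.[Br-:9]`. N3 carries three groups: an ethyl group, a stereogenic carbon with a methyl group and a fluorinated aryl ring, and the four-carbon chain whose methylene end is C1. C1 holds Br9 and one neighbouring methylene, and two other methylene groups sit between that neighbour and N3. The lactam and the sulfonamide with its chloronaphthalene lie beyond the aryl ring.

One bond has to form and one has to break: N3-C1 forms, C1-Br9 breaks. The product is a cation with a new five-membered ring, and bromide stands apart as an anion. As drawn, the step is a displacement of bromide by an amine of the same chain, which closes a ring.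

Open questions: how long are the two bonds at the saddle point, and which of them has changed further? Reference for the reactant: Br9 sits on C1 with C1-Br9 measuring 1.95 Å in the path's first minimum. For the two changing bonds, the calculation finds 2.02 Å for N3-C1 and 2.52 Å for C1-Br9 in the transition state. For comparison, N3 and C1 are bonded with an N3-C1 length of 1.53 Å at the product end.

Now, how far has each bond changed at the transition state? Remember that bond orders are Wiberg values, computed with GFN2-xTB. The computed values are an N3-C1 bond order of 0.35 in the transition state, beside a C1-Br9 bond order of 0.53.

Last, how high is the barrier, and where does the step finish in energy? For the energies, the scale is gas-phase electronic energy, from the reactant-side minimum, except where stated. The origin of energies and coordinates is OrbMol v2 (a neural network potential). This step has a 26.9 kcal/mol barrier. The computed balance of the step is a reaction energy of 5.6 kcal/mol from start to end of the path, with the products together as an ion pair. The path was traced from a single starting conformer. The potential approximates ωB97M-V with def2-TZVPD. The uphill reaction energy belongs to the gas phase. A polar solvent stabilises the ammonium and bromide ions, and there such a ring closure runs downhill.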